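`[CH2:7]=[CH:1][CH:2]=[CH2:6].O=C/[CH:5]=[CH:4]/C(F)(F)F`

Let us start with the bonds. Two new single bonds have to be made, C7-C5 and C6-C4, and they join the two end carbons of the diene `[CH2:7]=[CH:1][CH:2]=[CH2:6]` to the double bond C5-C4 of its partner. Nothing breaks outright. C7-C1, C2-C6 and C5-C4 each drop to a single bond, and C1-C2 rises to a double bond. The atoms C7, C1, C2, C6, C4 and C5 end up in a ring of six.

Now you have two reactions and one change. The partner is `O=C/[CH:5]=[CH:4]/C(F)(F)F` in the trifluoromethyl member and `O=C/[CH:5]=[CH:4]/Cl` in the chloro member. Where does the change sit? Directly on C4, an atom that takes on a new bond, C6-C4. Next to it stands C5, which carries the aldehyde group and takes on C7-C5.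

That leaves you with three open questions. What does the swap on C4 do to the barrier? Which new bond has come further at each transition state? Where does each reaction end?

A word on energies: unless something else is named, an energy here is an electronic energy at ωB97M-V/def2-TZVP on geometries from B3LYP-D3(BJ)/def2-SVP in the gas phase, and a barrier is counted from the separated molecules. The members are compared by their exo transition states, and the endo ones are left out. Take the barrier. The calculation finds that from the trifluoromethyl member to the chloro member the barrier in electronic energy above the separated molecules at ωB97M-V/def2-TZVP//B3LYP-D3(BJ)/def2-SVP in the gas phase goes up by 4.5 kcal/mol, from 14.1 kcal/mol to 18.6 kcal/mol.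

Now look inside each transition state. How do you judge the progress of a bond? You need a yardstick, and by bond order is meant the Wiberg bond order in the IAO basis, at B3LYP-D3(BJ)/def2-SVP. Begin at the site of the change, with C6-C4 and C7-C5. C6-C4 is further along than C7-C5 at the transition state of the trifluoromethyl member. Turn to the other member and ask again: C6-C4 is further along than C7-C5 at the transition state of the chloro member.

And how far have these two bonds come, and how evenly? The two members are about the same in the mean share of their change in bond order that the two forming bonds have made, the share of its change in bond order that C7-C5 has made, the share of its change in bond order that C6-C4 has made and the synchronicity, all at the transition state. Where on the path does the saddle point lie? The transition state is early in both members.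

What about the end of the step? In the calculation, the reaction energy in electronic energy between the separate, relaxed molecules of the two sides at ωB97M-V/def2-TZVP//B3LYP-D3(BJ)/def2-SVP in the gas phase for the trifluoromethyl member, -49.8 kcal/mol, is lower than that for the chloro member, -47.4 kcal/mol.

Look once more at the barriers, now from the method that produced the geometries: the barrier in electronic energy above the separated molecules at B3LYP-D3(BJ)/def2-SVP in the gas phase for the trifluoromethyl member, 6.5 kcal/mol, is lower than that for the chloro member, 11.8 kcal/mol.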